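`C[C:6](C)=[CH2:5].N[CH:4]=[O:8]`

Two methyl groups sit on C6 and an amino group sits on C4 in the reaction as drawn: `C[C:6](C)=[CH2:5].N[CH:4]=[O:8]>>C[C:6]1(C)[C@@H:4](N)[O:8][CH2:5]1`. In this step, as in every member of its class, a carbon-carbon bond forms, a carbon-oxygen bond forms, a carbon-carbon double bond becomes a single bond and a carbon-oxygen double bond becomes a single bond; the members are steps that start from two molecules, all from a public data set and recomputed here. For the class it counts which bonds change and which of them share an atom, nothing else in the molecules; no member has more than 10 non-hydrogen atoms.

Going through the drawing for my own notes. The alkene is isobutene, `[CH2:5]=[C:6](C)C`: C5 is its methylene end with two hydrogens, and C6, the other end of the double bond, carries no hydrogen at all. The other molecule is formamide, `N[CH:4]=[O:8]`: C4 is the carbonyl carbon, double-bonded to O8, and it bears one hydrogen next to the amino group. Two new bonds join the molecules. C6-C4 forms between the methyl-bearing alkene carbon and the carbonyl carbon. C5-O8 forms between the methylene end and the carbonyl oxygen. C6-C5 drops to a single bond, and C4-O8 drops to a single bond. At the transition state the reacting atoms form a ring of four atoms. New in the product, `C[C:6]1(C)[CH2:5][O:8][C@@H:4]1N`: an oxetane ring, with O8 bridging C5 and C4. C4 is now a stereocentre bearing oxygen, nitrogen, carbon and hydrogen, and C6 is now a quaternary carbon.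

Both barriers are electronic energies in the gas phase, counted from the separated molecules, on geometries from B3LYP-D3(BJ)/def2-SVP. -0.7 kcal/mol: by so much this step's barrier moves from M06-2X/def2-TZVP, 62.8 kcal/mol, to ωB97M-V/def2-TZVP, 62.1 kcal/mol. Of its class 193 steps are computed alike: for them that move has a median of -1.5 kcal/mol, and eight of ten lie between -2.3 kcal/mol and -0.9 kcal/mol: this step lies over the upper end of that span. To estimate the barrier at ωB97M-V/def2-TZVP of a next step computed alike, take its barrier at M06-2X/def2-TZVP, add the median of the class and keep 0.8 kcal/mol as allowance; eight of ten or more of the counted steps lay inside. This step's own barriers, 62.8 kcal/mol at M06-2X/def2-TZVP and 62.1 kcal/mol at ωB97M-V/def2-TZVP, differ by 0.7 kcal/mol; the class's median added gives a sum of 61.3 kcal/mol, 0.8 kcal/mol away: within the allowance; here the barrier at M06-2X/def2-TZVP taken as it is lies nearer than the sum; the allowance is the longer of the span's two sides from the median, so a step beyond the end nearer the median can still lie within the allowance. This step is one of the 193 steps counted.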